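Start from the drawing: `CO[C:3](=O)[C@:5]1(C)[CH:4]=[CH:7][C:8](c2ccoc2)=[CH:9]1` is a five-membered carbon ring. C5 is quaternary and carries a methyl group and the ester group, bound through its carbonyl carbon C3. The neighbours of C5 are C4 and C9, each with one hydrogen. C4 is double bonded to C7, C9 is double bonded to C8, and C8 bears the furan ring. C9 stands right next to that substituted carbon, and C4 is two ring bonds away from it.

The ester group can move to either neighbour of C5, and that is the fork. C3-C5 breaks on both paths. The shift to the remote carbon forms C3-C4: `CO[C:3](=O)[C@:5]1(C)[CH:4]=[CH:7][C:8](c2ccoc2)=[CH:9]1>>CO[C:3](=O)[C@H:4]1[C:5](C)=[CH:9][C:8](c2ccoc2)=[CH:7]1`. On that path C5-C9 rises to a double bond, C7-C8 rises to a double bond, C4-C7 drops to a single bond and C8-C9 drops to a single bond. The shift towards the group forms C3-C9: `CO[C:3](=O)[C@:5]1(C)[CH:4]=[CH:7][C:8](c2ccoc2)=[CH:9]1>>CO[C:3](=O)[C@@H:9]1[C:5](C)=[CH:4][CH:7]=[C:8]1c1ccoc1`. On that path C5-C4 rises to a double bond, C8-C7 rises to a double bond, C9-C8 drops to a single bond and C7-C4 drops to a single bond.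

What would the structures lead one to expect? The forecaster pictured the five ring carbons as a pentadienyl fragment at the transition state. It reasoned that the migrating ester group would leave partial positive charge on the two termini and the central carbon of that fragment. On the way to C4 the fragment would run C5, C9, C8, C7, C4, and C8 would be its central carbon, where the furan ring should be able to donate into that charge. On the way to C9 the fragment would run C5, C4, C7, C8, C9, and C8 should sit at a node with no help from the furan ring. The forecaster expected that arrival at C9 would bring the ester group next to the carbon carrying the furan ring, and that this would already be felt at the transition state. The forecaster thought that the shift to the remote carbon would have the lower barrier.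

Barriers are counted from the reactant at its lowest located minimum; unless something else is named they are given in electronic energy, in the gas phase, at ωB97M-V/def2-TZVP//B3LYP-D3(BJ)/def2-SVP. Turning to the two barriers: the blind forecast that the shift to the remote carbon path would have the lower barrier does not hold: the barrier in electronic energy above the reactant at its lowest located minimum at ωB97M-V/def2-TZVP//B3LYP-D3(BJ)/def2-SVP in the gas phase on the shift towards the group path, 31.1 kcal/mol, and that on the shift to the remote carbon path, 31.9 kcal/mol, are about the same.

Next, the two saddle points. By bond order is meant the Wiberg bond order in the IAO basis, at B3LYP-D3(BJ)/def2-SVP. C3 stands between C4 and C5, with 1.90 Å for C3-C4 and 1.91 Å for C3-C5 at the transition state of the shift to the remote carbon path. On average the two forming and breaking bonds stand at 50% of their change in bond order, with a synchronicity of 0.89 at the transition state of the shift to the remote carbon path.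

On the rival path C3 stands between C9 and C5, with 1.85 Å for C3-C9 and 1.86 Å for C3-C5 at the transition state of the shift towards the group path. On average the two forming and breaking bonds stand at 49% of their change in bond order, with a synchronicity of 0.97 at the transition state of the shift towards the group path. Bond by bond, at the transition state of the shift towards the group path, C3-C5 and C3-C9 are about equally far along. As for position along the path, the transition state is central in both paths.

Now the gap between the two barriers: the barrier in electronic energy above the reactant at its lowest located minimum at ωB97M-V/def2-TZVP//B3LYP-D3(BJ)/def2-SVP in the gas phase of the shift to the remote carbon path and that of the shift towards the group path lie 0.8 kcal/mol apart, which counts as about the same. The shift towards the group path and the shift to the remote carbon path lie too close to name a winner.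

Side by side, one question at a time. How far has the breaking bond stretched? C3-C5 at the transition state of the shift to the remote carbon path, 1.91 Å, is longer than that bond at the transition state of the shift towards the group path, 1.86 Å. How far have the two bonds come on average? The mean share of their change in bond order that the two forming and breaking bonds have made at the transition state of the shift towards the group path, 49%, and that at the transition state of the shift to the remote carbon path, 50%, are about the same. And how evenly do they move? The synchronicity at the transition state of the shift to the remote carbon path, 0.89, is smaller than that at the transition state of the shift towards the group path, 0.97.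

For the two products, the reaction energy in electronic energy between the separate, relaxed molecules of the two sides at ωB97M-V/def2-TZVP//B3LYP-D3(BJ)/def2-SVP in the gas phase on the shift to the remote carbon path, -3.3 kcal/mol, is higher than that on the shift towards the group path, -4.4 kcal/mol. Last pair of barriers: the barrier in electronic energy above the reactant at its lowest located minimum at B3LYP-D3(BJ)/def2-SVP in the gas phase on the shift to the remote carbon path, 29.1 kcal/mol, is higher than that on the shift towards the group path, 28.0 kcal/mol.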